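In `CC[N:6](/[CH:5]=[N:9]/C(F)F)[C:2](C)=O>>CC/[N:6]=[CH:5]/[N:9](C(F)F)[C:2](C)=O` one bond has to be made and one has to be broken: C2-N9 forms and C2-N6 breaks. The step drawn here, read from left to right, is a 1,3-shift of an acyl group between the two nitrogens of an amidine.

What does the drawing ask of the atoms around those two bonds? C2 is the carbonyl carbon of the acetyl group, and in the reactant it is bonded to N6, which also carries the ethyl group. N9 carries the difluoromethyl group and is joined by a double bond to C5, the carbon with the single hydrogen. In the product the acetyl group stands on N9. C5-N9 drops to a single bond, and N6-C5 rises to a double bond. The ethyl group stays on N6, and the difluoromethyl group stays on N9. Reactant and product hold the same atoms, and neither carries a formal charge.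

Where was the path of this step located? The saddle point and the minima on both sides were optimised at B3LYP-D3(BJ)/def2-SVP in the gas phase, and each further level below is a single point on those optimised structures. That leaves three open questions. How high is the barrier at the level of the geometry? What does each further level give for it? How far do those values lie from the first one?

For what follows, energies are given in electronic energy at B3LYP-D3(BJ)/def2-SVP in the gas phase and a barrier is counted from the reactant at its lowest located minimum, unless something else is named. The calculation gives a barrier of 41.5 kcal/mol at B3LYP-D3(BJ)/def2-SVP in the gas phase, in electronic energy, above the reactant at its lowest located minimum.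

What do the further levels give? The first of them leaves out the dispersion term and keeps the basis set, and it yields a barrier of 41.2 kcal/mol at B3LYP/def2-SVP//B3LYP-D3(BJ)/def2-SVP in the gas phase, in electronic energy, above the reactant at its lowest located minimum. A change of basis set alone gives a barrier of 41.7 kcal/mol at B3LYP-D3(BJ)/6-31G(d)//B3LYP-D3(BJ)/def2-SVP in the gas phase, in electronic energy, above the reactant at its lowest located minimum. Three further levels bring other functionals and other basis sets. The first of these three yields a barrier of 41.5 kcal/mol at PBE0-D3(BJ)/def2-TZVP//B3LYP-D3(BJ)/def2-SVP in the gas phase, in electronic energy, above the reactant at its lowest located minimum. Next stands a barrier of 44.5 kcal/mol at M06-2X/6-311+G(d,p)//B3LYP-D3(BJ)/def2-SVP in the gas phase, in electronic energy, above the reactant at its lowest located minimum. The third gives a barrier of 43.3 kcal/mol at ωB97X-D/def2-TZVP//B3LYP-D3(BJ)/def2-SVP in the gas phase, in electronic energy, above the reactant at its lowest located minimum.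

What separates the two ends of the step? The calculation has a 6.7 kcal/mol reaction energy at B3LYP-D3(BJ)/def2-SVP in the gas phase, in electronic energy, between the reactant and the product, each at its lowest located minimum. In the order used for the barriers, next come a 6.2 kcal/mol reaction energy at B3LYP/def2-SVP//B3LYP-D3(BJ)/def2-SVP in the gas phase, in electronic energy, between the reactant and the product, each at its lowest located minimum and a 7.1 kcal/mol reaction energy at B3LYP-D3(BJ)/6-31G(d)//B3LYP-D3(BJ)/def2-SVP in the gas phase, in electronic energy, between the reactant and the product, each at its lowest located minimum. The three remaining levels begin with an 8.0 kcal/mol reaction energy at PBE0-D3(BJ)/def2-TZVP//B3LYP-D3(BJ)/def2-SVP in the gas phase, in electronic energy, between the reactant and the product, each at its lowest located minimum. Then come a 7.4 kcal/mol reaction energy at M06-2X/6-311+G(d,p)//B3LYP-D3(BJ)/def2-SVP in the gas phase, in electronic energy, between the reactant and the product, each at its lowest located minimum and a 7.7 kcal/mol reaction energy at ωB97X-D/def2-TZVP//B3LYP-D3(BJ)/def2-SVP in the gas phase, in electronic energy, between the reactant and the product, each at its lowest located minimum.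

How far does each barrier lie from the value at the level of the geometry? For the dispersion term, at B3LYP-D3(BJ)/def2-SVP, in electronic energy, the D3(BJ) dispersion term moves the barrier, counted from the reactant at its lowest located minimum, by 0.3 kcal/mol: the two values count as about the same. With the change of basis set, from B3LYP-D3(BJ)/def2-SVP to B3LYP-D3(BJ)/6-31G(d)//B3LYP-D3(BJ)/def2-SVP the barrier, counted from the reactant at its lowest located minimum, moves by 0.2 kcal/mol: the two values count as about the same; both barriers are in electronic energy in the gas phase. Among the three remaining levels, from B3LYP-D3(BJ)/def2-SVP to PBE0-D3(BJ)/def2-TZVP//B3LYP-D3(BJ)/def2-SVP the barrier, counted from the reactant at its lowest located minimum, moves by 0.0 kcal/mol: the two values count as about the same; both barriers are in electronic energy in the gas phase. For the next of them, from B3LYP-D3(BJ)/def2-SVP to M06-2X/6-311+G(d,p)//B3LYP-D3(BJ)/def2-SVP the barrier, counted from the reactant at its lowest located minimum, rises by 3.0 kcal/mol; both barriers are in electronic energy in the gas phase. And for the third, from B3LYP-D3(BJ)/def2-SVP to ωB97X-D/def2-TZVP//B3LYP-D3(BJ)/def2-SVP the barrier, counted from the reactant at its lowest located minimum, rises by 1.8 kcal/mol; both barriers are in electronic energy in the gas phase.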